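What did the forecaster have to work with? Only the drawn structures, the bonds that change, and the question; no length, no bond order and no energy from any calculation. The reactant is `C=NC(=O)C(C)N`, with labels `N[CH:7]([C:5](=O)[N:3]=[CH2:8])[CH3:4]`. The products are `[CH2:4]=[CH:7]N` and `[CH3:8][N:3]=[C:5]=O`. The drawings show a methyl carbon C4 that bears H4 and is bonded to C7. The same atom C7 bears an amino group and is bonded to the carbonyl carbon C5. Next to C5 stands N3, which is doubly bonded to the methylene carbon C8. Between reactant and products C8-H4 forms, C4-H4 breaks and C7-C5 breaks. C7-C4 rises to a double bond, C5-N3 rises to a double bond, and C8-N3 drops to a single bond. The reacting atoms H4, C4, C7, C5, N3 and C8 form a ring of six atoms at the transition state.

How high a barrier would one guess from that alone? The forecaster reasoned that fragmentations of this kind, which break a carbon-carbon bond and hand a hydrogen from carbon to carbon, would usually be costly. It thought that two features should bring the cost down. The amino group on C7 was expected to support the positive character that would develop there when the acyl part departs. The methylene carbon C8 was expected to accept the hydrogen readily, with some hydride character. The forecaster therefore guessed a value near the bottom of its usual range.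

What of the geometry? The forecaster reasoned that the help from the amino group should leave C7-C5 stretched clearly beyond a single bond. The hydrogen was expected to lie roughly in the middle between C4 and C8, and the guess for C4-H4 would reflect that. The forecaster thought that the two sides should lie close in energy and that both breaking bonds should be about equally undone, so it expected a central transition state.

The energies are electronic energies at B3LYP-D3/TZVP in the gas phase, each side as the set optimised it, each molecule on its own: the energies and the saddle point come from the RGD1 data set, which assigned the saddle point to this reaction with a trained classifier and reports no path followed from it at a DFT level. Ours are the bond orders (Wiberg, IAO basis) and the IAO charges, at B3LYP-D3(BJ)/def2-SVP on the set's geometries.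

Where does the carbon-carbon bond stand at the saddle point? The optimised structure has C7-C5 at 2.00 Å at the transition state. On that distance, the forecast of 2.00 Å for C7-C5 is exactly the calculated value and counts as a hit. And where is the hydrogen? The calculation places C4-H4 at 1.31 Å. The forecast of 1.35 Å for C4-H4 is 0.04 Å longer than the calculated value and counts as a hit. Its other contact needs to be known as well: C8-H4 at the transition state, 1.38 Å, is longer than C4-H4, 1.31 Å.

Lengths alone do not say what share of each change is done, and the bond orders speak to that. For the hydrogen's two bonds, C8-H4 has made 45% of its change in bond order at the transition state, and C4-H4 has made 47% of its change in bond order. For the carbon-carbon bond, C7-C5 has made 53% of its change in bond order. Across these bonds, the three forming and breaking bonds have made 48% of their change in bond order on average. The same analysis assigns a synchronicity of 0.95 at the transition state. As to the look of the saddle point, the blind forecast that the transition state would be central holds: the saddle point is central.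

How do the two sides compare in energy? The computed balance is a reaction energy of 2.8 kcal/mol. For the back reaction there is a 41.1 kcal/mol reverse barrier above the separate products. What remains is the height in the forward direction, and here the calculation finds a barrier above the reactant that comes to 43.9 kcal/mol. Set against this number, the blind forecast of 46.0 kcal/mol for the barrier lies 2.1 kcal/mol over the calculated value.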